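What the forecaster saw was this: `c12c(cc(N3S(NC(C3)=O)(=O)=O)[c:8]([cH:1]2)[O:3][C:7]([CH:5]=[CH2:6])(C)C)cc(OC)cc1>>[C:7](C)(=[CH:5][CH2:6][C@H:1]1[C:8](=[O:3])C(=Cc2cc(OC)ccc12)N1S(=O)(=O)NC(=O)C1)C`. The forecaster reasoned that the price of this step should lie in the ring that gives up its aromatic character at C1. It expected that cost to be only partial, because the methoxy-bearing ring should stay intact and the C8-C1 bond should have high double-bond character. The forecaster argued that the two methyl groups on C7 should weaken the bond that breaks and stabilize developing positive and radical character there. It reasoned that the trisubstituted alkene of the product should help a little. It thought that electron withdrawal by the sulfamide-type ring next to C8 should make the aryloxy fragment a better leaving group. The forecaster mistakenly assumed that some cost between the gem-dimethyl group and the peri hydrogen should offset this in part; it is the C6 methylene, not the gem-dimethyl group, that comes near that hydrogen. It expected these savings to put the barrier beneath that of a plain allyl phenyl ether.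

What do the structures say must change? The reaction is the Claisen rearrangement of an allyl aryl ether. In the reactant, O3 joins C8 of the fused ring system to C7, which carries two methyl groups and the vinyl group. C6-C1 forms and C7-O3 breaks. In the product, O3 is a carbonyl oxygen on C8, and the allyl double bond has moved from C6-C5 to C5-C7.

What should the transition state look like? The forecaster reasoned that the tertiary centre and the easier dearomatization should stretch the carbon-oxygen bond a great deal, with breaking going further than making. The forming C6-C1 bond should be long at the transition state because that terminus should bond late.

How high is the climb? Barriers count from the path's first minimum, in gas-phase electronic energy. Both geometries and energies were obtained with a neural network potential, OrbMol v2. For this step the calculation yields a barrier of 27.9 kcal/mol. The blind guess of 25.0 kcal/mol for the barrier lies 2.9 kcal/mol under the calculated value. The barrier is that of a single starting conformer.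

What separates the two sides in energy? The step comes out with a reaction energy of -1.3 kcal/mol, from start to end of the path.

How far have the bonds changed at the saddle point? The bond orders are Wiberg's, from GFN2-xTB. The two drawn changes appear there as a C6-C1 bond order of 0.31 at the saddle point and a C7-O3 bond order of 0.28. The ring bonds show a C8-C1 bond order of 1.26 and an O3-C8 bond order of 1.43. The allyl unit shows a C5-C7 bond order of 1.38 and a C6-C5 bond order of 1.52.

What of the new bond's length? The product has a C6-C1 distance of 1.57 Å at the product end, and the computed saddle point shows a C6-C1 separation of 2.21 Å in the transition structure. The forecast of 2.50 Å for C6-C1 is 0.29 Å longer than the calculated value.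

The bond that breaks is the last question. The reactant has C7-O3 at 1.46 Å at the path's start, and the saddle point has C7-O3 measuring 2.09 Å at the saddle point. The guess of 2.33 Å for C7-O3 is 0.24 Å longer than the calculated value. The potential was trained to match ωB97M-V with def2-TZVPD. The energy of the saddle point was lowered by three tenths of a kcal/mol, a correction fitted to DFT on related steps.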